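`CC(C)/[CH:8]=[S+:9]/[O-:7].C[C:1](C1CC1)=[CH2:4]>>CC(C)[C@@H:8]1[S:9][O:7][CH2:4][C@@:1]1(C)C1CC1`

`CC(C)/[CH:8]=[S+:9]/[O-:7].C[C:1](c1ccco1)=[CH2:4]>>CC(C)[C@H:8]1[S:9][O:7][CH2:4][C@:1]1(C)c1ccco1`

The two reactions drawn here belong to one class: read from left to right, each is a 1,3-dipolar cycloaddition of a sulfine (a thiocarbonyl oxide) to an alkene.

In both the cyclopropyl member and the 2-furyl member the same sulfine reacts. Its C8 carries an isopropyl group and one hydrogen and is double-bonded to S9; S9 bears a formal positive charge and is joined to O7, which bears a formal negative charge. The partner in each member is an alkene whose methylene end, C4, is double-bonded to C1, and C1 carries a methyl group and one remaining group. Two bonds form in both members: C8-C1 and O7-C4. No bond breaks as drawn; C8-S9 drops to a single bond and C1-C4 drops to a single bond. The one group that is changed is the remaining group on C1. In the cyclopropyl member it is a three-membered carbon ring; in the 2-furyl member it is a five-membered ring of four carbons and one oxygen, attached through the carbon next to that oxygen. This group stands directly on C1, an atom that gains a bond. Each product is a neutral five-membered ring of C8, S9, O7, C4 and C1, with the isopropyl group on C8 and the methyl group and the changed group on C1.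

The numbers compared are barriers at B3LYP-D3(BJ)/def2-SVP in the gas phase; the zero of both barriers is the separated molecules; at 1.0 kcal/mol or less a gap counts as too close to call; each structure is optimised at B3LYP-D3(BJ)/def2-SVP, and the harmonic frequencies are computed on it at the same level; to get the zero-point-corrected energy, the harmonic vibrations' zero-point energy is added to the electronic energy.

In electronic energy, the cyclopropyl member has a barrier of 11.8 kcal/mol and the 2-furyl member one of 9.5 kcal/mol; between the two lies a gap of 2.3 kcal/mol, the 2-furyl member being the lower.

In the zero-point-corrected energy the barrier is 13.3 kcal/mol for the cyclopropyl member and 10.8 kcal/mol for the 2-furyl member: the 2-furyl member has the lower one, by 2.5 kcal/mol.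

Going from electronic energy to the zero-point-corrected energy, the barrier of the cyclopropyl member moves by +1.5 kcal/mol, that of the 2-furyl member by +1.3 kcal/mol; with its sign, as the 2-furyl member's barrier less the cyclopropyl member's, the gap reads -2.3 kcal/mol and then -2.5 kcal/mol: a move of 0.2 kcal/mol.

Over 436 counted pairs, made of 356 reactions of this class, barriers move by 1.5 kcal/mol in the median, gaps by 0.1 kcal/mol, each taken without its sign; in eight of ten pairs the gap moves by 0.3 kcal/mol at most; the order that is called in electronic energy, in 297 pairs, stands in the zero-point-corrected energy in 288, is turned round in none and is too close to call in 9; this pair is among those counted.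

As for a further pair of this class, what the gap is in electronic energy serves as the estimate in the zero-point-corrected energy, and 0.3 kcal/mol is what eight of ten keep within; a single barrier is another matter: its median move, 1.5 kcal/mol, is at least twice the gap's, 0.1 kcal/mol; how true the harmonic treatment is lies outside these numbers.

Worked on this pair: a move of 0.2 kcal/mol, within the 0.3 kcal/mol that eight of ten keep; the order of the two holds, with the 2-furyl member the lower in electronic energy as in the zero-point-corrected energy.

How often such an estimate holds was counted on some computed cases of the class; for further cases it may hold less often.

The def2-SVP basis is too small for the bonds of oxidised sulfur. The electronic barriers are better taken from ωB97M-V/def2-TZVP, which on the same geometries gives 23.5 kcal/mol for the cyclopropyl member and 21.5 kcal/mol for the 2-furyl member.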